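Which bonds have to be made and which broken in `CCOC(=O)[C:7](=[O:6])[CH:2]=[C:4]=[O:3].C1C[C:9](=[O:10])C1>>CCOC(=O)[C:7]1=[CH:2][C:4](=[O:3])[O:10][C:9]2(CCC2)[O:6]1`? Two bonds form, O6-C9 and C4-O10, and each of them joins an atom of one molecule to an atom of the other. As drawn, from left to right, this step is a [4+2] cycloaddition of an alpha-oxoketene with a carbonyl compound to a 1,3-dioxin-4-one. And what breaks? On the drawing, no pair of bonded atoms comes apart; the other changes are all between double and single bonds.

Take the two molecules in turn. The alpha-oxoketene `CCOC(=O)[C:7](=[O:6])[CH:2]=[C:4]=[O:3]` is a short chain of three carbons with an ester group at one end. C7 is a ketone carbon: it holds O6 by a double bond, and it bears the ester group, an ethyl ester whose carbonyl carbon sits directly on C7. Next along comes C2, which carries one hydrogen and no other group. Then comes C4, the ketene carbon, joined to C2 and to O3 by double bonds and bearing nothing else.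

The other molecule, `[O:10]=[C:9]1CCC1`, is cyclobutanone. Its carbonyl carbon C9 holds O10 by a double bond and sits in a four-membered ring, with a methylene group on either side.

What does the product look like? In `CCOC(=O)[C:7]1=[CH:2][C:4](=[O:3])[O:10][C:9]2(CCC2)[O:6]1` there is a six-membered ring that shares one carbon with a four-membered ring. Walk round the six-membered ring and you pass O6, C7, C2, C4, O10 and C9. The oxoketene brings four of those atoms and the ketone brings two.

Now read the bonds along that walk. O6-C7 drops to a single bond. C7-C2 rises to a double bond, and C2-C4 drops to a single bond. C9-O10 drops to a single bond as well.

What has become of each group? C7 still carries the ester group, now on a ring carbon of the double bond to C2. C2 keeps its hydrogen. C4 bears O3 as a doubly bonded oxygen on both sides of the arrow, and it now also holds O10. C9 keeps its two methylene groups and now holds two oxygens, O6 and O10.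

How far a bond has come means the share that it has made of its change in Wiberg bond order between the path's two ends; energies are electronic, at B3LYP-D3(BJ)/def2-SVP, in the gas phase, counted from the complex of the two partners. 6.3 kcal/mol up to the saddle point, -19.9 kcal/mol from end to end of the path. At the saddle point O6-C9 measures 2.21 Å (bond order 0.16) and C4-O10 measures 1.87 Å (bond order 0.36). 26%: so far, on the mean, the two forming bonds have come at the saddle point; over 179 steps of the class, computed alike, the median is 23%, and the middle eight tenths run from 17% to 31%: this step lies inside that span. These steps split at their median reaction energy, -23.6 kcal/mol: the more downhill half has its saddle points at a median of 21%, the other half at 26%: in this class the bonds have come less far at the saddle points of the more downhill steps; this step is of the less downhill half. Its class beside two others computed alike, in the order of their median reaction energies; each gives that median and the median of how far the bonds have come at the saddle points: a [4+2] cycloaddition of an alpha-oxoketene with an alkyne to a 4H-pyran-4-one, 292 steps: -58.4 kcal/mol, 24%; this step's class, 179 steps: -23.6 kcal/mol, 23%; a cheletropic loss of carbon monoxide from a cyclic ketone to a diene, 389 steps: +28.9 kcal/mol, 58%. Eight of ten or more of the steps of this step's class keep within 8 points of its median; allow for as much on a next step of the class; less far the more downhill that next step is.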